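`O=C(C(F)(F)F)[C@H:9]1[CH:5]=[CH:1][CH2:2]1>>O=C(C(F)(F)F)/[CH:9]=[CH:5]/[CH:1]=[CH2:2]`

`c1ccc(C[C@H:9]2[CH:5]=[CH:1][CH2:2]2)cc1>>c1ccc(C/[CH:9]=[CH:5]/[CH:1]=[CH2:2])cc1`

The pair shown is made of two reactions of a single class: from left to right as drawn, an electrocyclic ring opening of a cyclobutene each time.

One change between the two structures: the group on C9, trifluoroacetyl in the trifluoroacetyl member and benzyl in the benzyl member. The left-hand side of each reaction is a substituted cyclobutene, a four-membered ring with one carbon-carbon double bond and one substituent. Going round the ring: C9, C5, C1, C2, and back to C9. C5-C1 is the ring's double bond, C2 is a methylene, and C9 carries the group and one hydrogen. The right-hand side of each is an open chain of four carbons with two double bonds, running C9, C5, C1, C2, with C2 as its methylene end. Same bond changes in both members: C9-C2 breaks, C9-C5 rises to a double bond, C1-C2 rises to a double bond, and C5-C1 drops to a single bond. The changed group sits on C9 on both sides, directly on an atom whose bonds change. In the trifluoroacetyl member, the atom bonded to C9 is the carbonyl carbon, which carries the oxygen and the trifluoromethyl group. In the benzyl member, it is a methylene carbon, which carries the phenyl ring.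

Only the level changes; the reaction energies stay electronic and in the gas phase; a difference of 1.0 kcal/mol or less is too close to call; above that, the lower reaction energy is the more negative or less positive one; the four numbers rest on the structures optimised at B3LYP-D3(BJ)/def2-SVP; one definition serves both members: right-hand side less left-hand side, taken between the reactant and the product, each at its lowest located minimum.

The trifluoroacetyl member has a reaction energy of -16.6 kcal/mol at B3LYP-D3(BJ)/def2-SVP, the benzyl member one of -12.9 kcal/mol, so that the trifluoroacetyl member lies 3.7 kcal/mol lower.

At ωB97M-V/def2-TZVP, -12.1 kcal/mol is computed as the reaction energy of the trifluoroacetyl member, -9.8 kcal/mol as that of the benzyl member, so that the trifluoroacetyl member lies 2.3 kcal/mol lower.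

On paper, the benzyl member's reaction forwards and the trifluoroacetyl member's backwards add up to an exchange, whose energy is the benzyl member's reaction energy less the trifluoroacetyl member's.

Between B3LYP-D3(BJ)/def2-SVP and ωB97M-V/def2-TZVP the shifts in reaction energy are +4.5 kcal/mol for the trifluoroacetyl member, +3.1 kcal/mol for the benzyl member; that takes the difference from +3.7 kcal/mol to +2.3 kcal/mol: a change of 1.4 kcal/mol.

For 177 pairs from 120 reactions of the class, this change of level shifts a reaction energy by 3.1 kcal/mol and the difference within a pair by 0.7 kcal/mol, median sizes; in eight pairs out of ten the difference changes by at most 1.6 kcal/mol; for the 114 pairs that can be ranked at B3LYP-D3(BJ)/def2-SVP, the ranking at ωB97M-V/def2-TZVP is the same in 95, reversed in none and too close to call in 19; this pair is part of that count.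

If the pair is a new one of this class, the difference at ωB97M-V/def2-TZVP can be put equal to the one at B3LYP-D3(BJ)/def2-SVP, a rule that is off by 1.6 kcal/mol or less eight times out of ten; the ranking is kept in 95 of 114 ranked pairs; the 0.7 kcal/mol of a difference compares with 3.1 kcal/mol for a reaction energy on its own: at least double; what is measured is the change of level, not the error of either level.

Carried over unchanged, this pair's difference would be off by 1.4 kcal/mol, within the 1.6 kcal/mol allowed; and the trifluoroacetyl member keeps the lower reaction energy from B3LYP-D3(BJ)/def2-SVP to ωB97M-V/def2-TZVP.

How often such an estimate holds was counted on some computed cases of the class; for further cases it may hold less often.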